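Let us start with what is drawn. Our reactant is `N#COCC(=O)O`, with labels `N#[C:3][O:6]C[C:5](O)=[O:7]`. C3 is the carbon of a cyano group and hangs on the ether oxygen O6. O6 is joined through a methylene carbon to C5, the carbon of the carboxylic acid group, and C5 carries a hydroxyl group and the doubly bonded oxygen O7. The product is `N#[C:3][O:7][C:5]1(O)C[O:6]1`. There C3 sits on O7, and O6, the methylene carbon and C5 make a ring of three atoms. Reading the two drawings against each other: C3-O7 forms, O6-C3 breaks, C5-O6 forms, and C5-O7 drops to a single bond. At the transition state the reacting atoms C3, O6, C5 and O7 form a ring of four atoms.

What would one say with only these drawings in hand? The forecaster reasoned that C3 should be a strong electrophile and that O7 should be a fair nucleophile. It therefore expected the attack of O7 on C3 to open the sequence. The forecaster argued that O6 could reach C5 only once it was largely released from C3, so the ring closure was expected to trail and the path was expected to fall into two stages. The forecaster thought the small ring and the sacrificed acid carbonyl should make the step strongly uphill, and it expected a late transition state for that reason. For the barrier the forecaster pictured a cramped cyclic transfer, and it expected a thermally inaccessible rearrangement.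

Now we walk the path, and we need our conventions on the board. For energies, the level is B3LYP-D3(BJ)/def2-SVP in the gas phase and the energies are given in electronic energy, unless something else is named; a barrier is counted from the minimum at the reactant end of the path. For the electronic bookkeeping, the charges are IAO charges and the bond orders are of Wiberg's kind, in the IAO basis.

We go to the middle of the stretch and look at all three bonds around C3, O6 and C5 at once: at 51% of the stretch of the path in which the bonds change the electronic energy at B3LYP-D3(BJ)/def2-SVP in the gas phase is 79.0 kcal/mol above the minimum at the reactant end of the path, with C5-O6 at 2.04 Å (bond order 0.25), C3-O7 at 1.40 Å (0.89), O6-C3 at 1.94 Å (0.33). Where is the saddle point relative to this? In the calculation the transition state comes at 52% of the stretch of the path in which the bonds change. Regarding its position: the blind forecast that the transition state would be late does not hold: judged by how far the bond changes have come, the transition state is central.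

Which of the two new bonds is the further one there? The bond orders say that at the transition state, C5-O6 is less advanced than C3-O7. We can put markers on the path for each of them: C3-O7 is half changed at 31% of the stretch of the path in which the bonds change, whereas C5-O6 is half changed at 69% of that stretch. The blind forecast that C3-O7 would change before C5-O6 along the path holds: along the path C5-O6 lags behind C3-O7. For the breaking bond and the ring closure, along the path C5-O6 lags behind O6-C3. As to whether that stagger splits the path, the blind forecast that the path would run in two stages does not hold: along the path the bonds change in one stage.

What remains to look at is the product end, where the three-membered ring is drawn closed and the cyano carbon is drawn on O7: at 100% of the stretch of the path in which the bonds change the electronic energy at B3LYP-D3(BJ)/def2-SVP in the gas phase is 45.7 kcal/mol above the minimum at the reactant end of the path, with C5-O6 at 1.49 Å (bond order 0.87), C3-O7 at 1.30 Å (1.12), O6-C3 at 2.40 Å (0.02).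

How high is the top? The path's own level yields a 79.1 kcal/mol barrier in electronic energy above the minimum at the reactant end of the path at B3LYP-D3(BJ)/def2-SVP in the gas phase. A single-point energy on the same geometries comes out as a 79.6 kcal/mol barrier in electronic energy above the minimum at the reactant end of the path at ωB97M-V/def2-TZVP//B3LYP-D3(BJ)/def2-SVP in the gas phase. On the height, finally, the blind forecast of 55.0 kcal/mol for the barrier in electronic energy above the minimum at the reactant end of the path at B3LYP-D3(BJ)/def2-SVP in the gas phase was 24.1 kcal/mol too low.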